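How high is the barrier of the step `O=[N+]([O-])/[CH:8]=[CH:7]/[CH:9]=[CH2:6].CC(=O)OC[CH:3]=[O:1]>>CC(=O)OC[C@@H:3]1[C@@H:8]([N+](=O)[O-])[CH:7]=[CH:9][CH2:6][O:1]1`, and how does that number depend on the kind of energy and the level of theory?

The nitro group sits on C8, at one end of the chain C8, C7, C9, C6, and the other end, C6, is a bare methylene end. The aldehyde carbon C3 bears the acetoxymethyl group and is double-bonded to O1. C8-C3 and C6-O1 form, and a ring of six atoms closes. C7-C9 rises to a double bond, while C8-C7, C9-C6 and C3-O1 each drop to a single bond. As drawn, from left to right, this step is a hetero-Diels-Alder reaction of a diene with a heterodienophile.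

The forecaster judged the pairing a poor one. It reasoned that the nitro group makes the diene electron-poor and that the carbonyl partner is electron-poor too. The forecaster concluded that this mismatch would push the barrier up. For the overall energy, the forecaster reasoned that two pi bonds are traded for two new single bonds. It expected a downhill step in which the lost conjugation between nitro group and diene would cost some energy.

The setting, unless another is named: electronic energy, ωB97M-V/def2-TZVP//B3LYP-D3(BJ)/def2-SVP, the gas phase, with a barrier measured from the separated molecules. This step's numbers are for its exo transition state, which lies above the endo one. The calculation gives a 22.3 kcal/mol barrier above the separated molecules, in electronic energy at ωB97M-V/def2-TZVP//B3LYP-D3(BJ)/def2-SVP in the gas phase. Concerning the climb, the blind forecast of 26.0 kcal/mol for the barrier in electronic energy above the separated molecules at ωB97M-V/def2-TZVP//B3LYP-D3(BJ)/def2-SVP in the gas phase lies 3.7 kcal/mol over the calculated value.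

Zero-point energy is the energy of vibration that every molecule keeps even in its lowest vibrational state. With this term included, the step shows a 24.9 kcal/mol barrier above the separated molecules, in electronic energy with zero-point energy at ωB97M-V/def2-TZVP//B3LYP-D3(BJ)/def2-SVP in the gas phase. Enthalpy comes next, with a 23.8 kcal/mol barrier above the separated molecules, in enthalpy at ωB97M-V/def2-TZVP//B3LYP-D3(BJ)/def2-SVP in the gas phase. Free energy brings a 39.5 kcal/mol barrier above the separated molecules, in free energy (harmonic, 1 atm) at ωB97M-V/def2-TZVP//B3LYP-D3(BJ)/def2-SVP in the gas phase. The treatment of low modes gives a 39.8 kcal/mol barrier above the separated molecules, in free energy (low modes after Grimme, 1 atm) at ωB97M-V/def2-TZVP//B3LYP-D3(BJ)/def2-SVP in the gas phase. Moving the standard state, the harmonic route arrives at a 37.6 kcal/mol barrier above the separated molecules, in free energy (harmonic, 1 M) at ωB97M-V/def2-TZVP//B3LYP-D3(BJ)/def2-SVP in the gas phase, and the low-mode route arrives at a 37.9 kcal/mol barrier above the separated molecules, in free energy (low modes after Grimme, 1 M) at ωB97M-V/def2-TZVP//B3LYP-D3(BJ)/def2-SVP in the gas phase.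

Now the level of theory. Keeping the structures of the saddle point and of the minima on both sides as B3LYP-D3(BJ)/def2-SVP gave them, the barrier in electronic energy above the separated molecules in the gas phase is 14.2 kcal/mol at B3LYP-D3(BJ)/def2-SVP, 20.0 kcal/mol at M06-2X/6-311+G(d,p), 16.4 kcal/mol at M06-2X/6-31G(d), 12.6 kcal/mol at PBE0-D3(BJ)/def2-SVP and 22.3 kcal/mol at ωB97M-V/def2-TZVP. Taken one at a time, with B3LYP-D3(BJ)/def2-SVP as the reference, M06-2X/6-31G(d)//B3LYP-D3(BJ)/def2-SVP gives a barrier, counted from the separated molecules, that is 2.2 kcal/mol higher, in electronic energy in the gas phase. Next, with B3LYP-D3(BJ)/def2-SVP as the reference, M06-2X/6-311+G(d,p)//B3LYP-D3(BJ)/def2-SVP gives a barrier, counted from the separated molecules, that is 5.8 kcal/mol higher, in electronic energy in the gas phase. Finally, with B3LYP-D3(BJ)/def2-SVP as the reference, PBE0-D3(BJ)/def2-SVP//B3LYP-D3(BJ)/def2-SVP gives a barrier, counted from the separated molecules, that is 1.6 kcal/mol lower, in electronic energy in the gas phase.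

The step ends in `CC(=O)OC[C@H]1OCC=C[C@@H]1[N+](=O)[O-]`. The path closes with a reaction energy of -15.7 kcal/mol between the minima at the two ends of the path, in electronic energy at B3LYP-D3(BJ)/def2-SVP in the gas phase. The calculation also has a reaction energy of -19.6 kcal/mol between the minima at the two ends of the path, in electronic energy at ωB97M-V/def2-TZVP//B3LYP-D3(BJ)/def2-SVP in the gas phase. Beside it stands a reaction energy of -27.4 kcal/mol between the separate, relaxed molecules of the two sides, in electronic energy at ωB97M-V/def2-TZVP//B3LYP-D3(BJ)/def2-SVP in the gas phase. The blind forecast of -20.0 kcal/mol for the reaction energy in electronic energy between the separate, relaxed molecules of the two sides at ωB97M-V/def2-TZVP//B3LYP-D3(BJ)/def2-SVP in the gas phase lies 7.4 kcal/mol over the calculated value.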